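Both paths begin from the same pair of molecules, `Br[C:9]#[N+:4][O-:8]` and `C/[CH:1]=[CH:2]/c1cc(F)cc(F)c1`, and both end in a five-membered ring built from C9, N4 and O8 of the bromine-bearing molecule and the two alkene carbons. In the bromine-bearing molecule, bromine sits on C9, C9 is joined by a triple bond to N4, and N4 is joined to O8; N4 bears a formal positive charge and O8 a formal negative one. In the alkene, the double bond joins C1, which carries a methyl group, to C2, which carries a phenyl ring with two fluorine atoms. Each path forms two new bonds, one from C9 and one from O8, and the ring closes across C1 and C2. In both products C1-C2 drops to a single bond, and C9-N4, a triple bond in the reactant as drawn, stands as a double bond in the ring. Bromine stays on C9 on either path.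

The fork lies in the pairing of the ends. On path 2, C9 meets C2, the carbon with the aryl ring, and O8 meets C1, the carbon with the methyl group, as drawn in `Br[C:9]#[N+:4][O-:8].C/[CH:1]=[CH:2]/c1cc(F)cc(F)c1>>C[C@@H:1]1[O:8][N:4]=[C:9](Br)[C@H:2]1c1cc(F)cc(F)c1`. C9-C2 and O8-C1 form on this path. The ring oxygen then sits on the methyl-bearing carbon, and the bromine-bearing carbon is joined to the aryl-bearing one. On path 1 the pairing is reversed, as drawn in `Br[C:9]#[N+:4][O-:8].C/[CH:1]=[CH:2]/c1cc(F)cc(F)c1>>C[C@@H:1]1[C:9](Br)=[N:4][O:8][C@H:2]1c1cc(F)cc(F)c1`. C9-C1 and O8-C2 form on this path. The ring oxygen now sits on the aryl-bearing carbon, and the bromine-bearing carbon is joined to the methyl-bearing one.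

Three questions stay open. How far apart are the reacting atoms at each transition state? How high is each barrier? And where do the two transition states differ, once they are laid side by side?

Two conventions apply to the saddle points discussed here: charges are IAO charges and bond orders are Wiberg bond orders in the IAO basis, at B3LYP-D3(BJ)/def2-SVP. Path 2 passes through a transition state in which the reacting atoms form a ring of five atoms, and the optimised structure has 2.26 Å for C9-C2 and 2.35 Å for O8-C1 at the transition state of path 2. Path 1 also has a ring of five reacting atoms at its transition state, with 2.23 Å for C9-C1 and 2.50 Å for O8-C2 at the transition state of path 1. Where along the reaction do these structures stand? The transition state is early in both paths.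

The energies come next, and unless something else is named, barriers are counted from the separated molecules and given in electronic energy, in the gas phase, at ωB97M-V/def2-TZVP//B3LYP-D3(BJ)/def2-SVP. With both paths on that footing, from path 2 to path 1 the barrier in electronic energy above the separated molecules at ωB97M-V/def2-TZVP//B3LYP-D3(BJ)/def2-SVP in the gas phase goes up by 1.2 kcal/mol, from 8.9 kcal/mol to 10.1 kcal/mol. On these barriers, path 2 is favoured over path 1, of the paths computed.

Do the two ring products differ in energy? In the calculation, the reaction energy in electronic energy between the separate, relaxed molecules of the two sides at ωB97M-V/def2-TZVP//B3LYP-D3(BJ)/def2-SVP in the gas phase on path 2, -57.1 kcal/mol, and that on path 1, -56.2 kcal/mol, are about the same.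

What, then, of the charges on the reacting atoms at the two saddle points? For the atoms of the bromine-bearing molecule, the two paths are about the same in the charge on C9 and the charge on O8, all at the transition state. The two alkene carbons carry the rest of the comparison. On path 2, where C2 meets C9 and C1 meets O8, the calculation has -0.16 e on C2 at the transition state of path 2 and -0.06 e on C1. On path 1, where C1 meets C9 and C2 meets O8, the charges are -0.11 e on C1 at the transition state of path 1 and -0.12 e on C2.

The same two saddle points can also be read with the method of the geometry optimisation: the barrier in electronic energy above the separated molecules at B3LYP-D3(BJ)/def2-SVP in the gas phase on path 2, 4.4 kcal/mol, and that on path 1, 4.7 kcal/mol, are about the same.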